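Take the groups on the reacting atoms as you find them drawn in `C/[C-:8]=C(\N)[N+:9](C)(C)[CH2:2]C>>C/[C:8](=C(\N)[N:9](C)C)[CH2:2]C`. Sorted by what happens to the bonds, this step stands with steps that start from one molecule, from a public data set, recomputed alike, in which likewise a carbon-carbon bond forms and a carbon-nitrogen bond breaks. The sorting looks at the changing bonds and at which of them share an atom, at nothing beyond in the molecule; the members hold up to 10 non-hydrogen atoms. What do you see at N9? It is a nitrogen with a formal positive charge and four carbon neighbours: two methyl groups, the methylene carbon C2 and an unlabelled carbon of the double bond. That unlabelled carbon also bears an amino group, and its double bond runs to C8. And C8 itself? It has a formal negative charge and only two carbon neighbours, the unlabelled carbon and one methyl group. The two charged atoms lie two bonds apart, with the unlabelled carbon between them, and you count one neutral molecule overall. Now look at C2: it bears two hydrogens and one methyl group, which makes it the carbon of an ethyl group on N9. Which bonds change? Two of them: C2-N9 breaks, and C2-C8 forms as a new bond. What is new in the product, `C[CH2:2]/[C:8](C)=C(/N)[N:9](C)C`? C8 bears the ethyl group beside its methyl group and has lost its formal charge, while N9 has three carbon neighbours and is an uncharged dimethylamino nitrogen. The geometries come from B3LYP-D3(BJ)/def2-SVP; the barriers, electronic energies in the gas phase, count from the minimum at the reactant end of the path. From B3LYP/def2-SVP to B3LYP-D3(BJ)/def2-SVP this step's barrier goes from 31.6 kcal/mol to 32.1 kcal/mol: by +0.5 kcal/mol. In its class, 155 steps computed alike, the same change comes to +0.3 kcal/mol in the median and to between -0.3 kcal/mol and +0.8 kcal/mol in eight of ten: this step lies inside that span. In the median the class hardly moves, by +0.3 kcal/mol: what matters is the allowance; take the barrier at B3LYP/def2-SVP of a next step computed alike and add the median of its class; the barrier at B3LYP-D3(BJ)/def2-SVP should lie within 0.6 kcal/mol of that: eight of ten or more of the counted steps lay inside. With nothing added this step's barriers at B3LYP/def2-SVP and at B3LYP-D3(BJ)/def2-SVP lie 0.5 kcal/mol apart; with the median added the sum reads 31.9 kcal/mol and misses by 0.2 kcal/mol: within the allowance. This step is one of the 155 steps counted.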